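Let us start with what is drawn. The reactant is `C=NOC(=C)N`, with labels `C=[C:9](N)[O:3][N:5]=[CH2:4]`. C9 carries three things: a terminal methylene through a double bond, an amino group, and the oxygen O3. O3 is bonded on to N5, and N5 is doubly bonded to the methylene carbon C4. The product is `C=[C:9](N)[N+:5](=[CH2:4])[O-:3]`. There C9 keeps its methylene and its amino group but sits on N5, which now bears a formal positive charge, while O3 bears a formal negative charge and has N5 as its only neighbour. Reading the two drawings side by side, C9-O3 breaks and C9-N5 forms, and the nitrogen-oxygen bond is drawn single on both sides. C9 moves from one atom to its direct neighbour.

What would one expect from that alone? The forecaster reasoned that a shift of a carbon between two adjacent heteroatoms should be costly in itself. It reasoned that the amino group on C9 should ease the cost, since C9 could carry positive charge once its bond to oxygen lengthens. The forecaster thought that O3 would readily take up negative charge. From this the forecaster concluded that C9-O3 would loosen ahead of the closing of C9-N5. It expected a single saddle point and no intermediate. The forecaster judged that reactant and product should lie close in energy, so that the transition state should sit midway along the bond changes. Weighing cost against help, the forecaster guessed a barrier that it set down as a definite figure.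

Now we walk the path from the reactant end. Two conventions before we do. For the energies: unless something else is named, an energy here is an electronic energy at B3LYP-D3(BJ)/def2-SVP in the gas phase, and a barrier is counted from the minimum at the reactant end of the path. For the bonds, by bond order is meant the Wiberg bond order in the IAO basis.

We look at the triangle of C9, O3 and N5 where the bond changes open: at 2% of the stretch of the path in which the bonds change the electronic energy at B3LYP-D3(BJ)/def2-SVP in the gas phase is 17.1 kcal/mol above the minimum at the reactant end of the path, with C9-N5 at 2.09 Å (bond order 0.03), C9-O3 at 1.42 Å (0.91).

From here we keep our eyes on the same two distances and go on to the top of the profile. In the calculation, at 58% of that stretch the energy is 61.6 kcal/mol, with C9-N5 at 1.74 Å (bond order 0.47), C9-O3 at 1.79 Å (0.40).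

Where is that top on the path? The transition state comes at 58% of the stretch of the path in which the bonds change. The blind forecast that the transition state would be central holds: judged by how far the bond changes have come, the transition state is central.

What about the two bonds taken one by one? C9-O3 is half changed at 51% of the stretch of the path in which the bonds change, and C9-N5 is half changed at 58% of that stretch. Now the sequence. The blind forecast that C9-O3 would change before C9-N5 along the path has the numbers leaning in its favour: they put C9-O3 ahead, though not by enough on every measure for a firm call.

On the shape of the profile, the forecast that the path would run in one stage holds: the path has a single stage.

That leaves the height. The path itself has a barrier in electronic energy above the minimum at the reactant end of the path at B3LYP-D3(BJ)/def2-SVP in the gas phase that comes to 61.6 kcal/mol. A single-point energy on the same geometries yields a barrier in electronic energy above the minimum at the reactant end of the path at ωB97M-V/def2-TZVP//B3LYP-D3(BJ)/def2-SVP in the gas phase that comes to 62.4 kcal/mol. Set against the first of these, the blind forecast of 36.0 kcal/mol for the barrier in electronic energy above the minimum at the reactant end of the path at B3LYP-D3(BJ)/def2-SVP in the gas phase was 25.6 kcal/mol too low.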